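Let us put the step on the board: `CC(C)(C)/[CH:7]=[CH:9]/[CH:8]=[CH2:1].N#C[C:2]#[CH:3]>>CC(C)(C)[C@@H:7]1[CH:9]=[CH:8][CH2:1][CH:3]=[C:2]1C#N`. We start with the groups on the reacting atoms. C7 carries the tert-butyl group, and C1 is a bare methylene end of the diene. On the other partner, C2 carries the cyano group and C3 carries only a hydrogen.

As drawn, from left to right, this step is a Diels-Alder reaction with an alkyne as the dienophile.

Two bonds form, C1-C3 and C7-C2, and the reacting atoms make a ring of six atoms at the transition state. In the drawn product C8-C9 rises to a double bond, C1-C8 and C9-C7 each drop to a single bond, and C3-C2 stands as the ring double bond.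

What should we make of this from the drawing alone? One would expect the cyano group to lower the empty orbital of the alkyne and to make C3 the electrophilic end. The forecaster reasoned that the tert-butyl group would make C1 the nucleophilic end. That pairing should bring the barrier below that of a plain diene and alkyne. The forecaster expected the tert-butyl group on C7 to work against this near the forming C7-C2 bond. For the overall energy, the forecaster reasoned that trading three pi bonds for two sigma bonds and one new pi bond would be strongly exothermic. The forecaster expected a penalty next to the tert-butyl group as well.

Now we need a common footing for the numbers: energies are given in electronic energy at ωB97M-V/def2-TZVP//B3LYP-D3(BJ)/def2-SVP in the gas phase and a barrier is counted from the separated molecules, unless something else is named. How high is the saddle point above the two separate molecules? The calculation arrives at a barrier that comes to 20.7 kcal/mol in electronic energy above the separated molecules at ωB97M-V/def2-TZVP//B3LYP-D3(BJ)/def2-SVP in the gas phase. The blind forecast of 22.0 kcal/mol for the barrier in electronic energy above the separated molecules at ωB97M-V/def2-TZVP//B3LYP-D3(BJ)/def2-SVP in the gas phase turned out 1.3 kcal/mol too high, which counts as a hit.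

Let us hold the geometries still and change only the method. Level after level on the same structures (the saddle point and the minima on both sides, from B3LYP-D3(BJ)/def2-SVP), the barrier in electronic energy above the separated molecules in the gas phase reads 12.9 kcal/mol at B3LYP-D3(BJ)/def2-SVP, 20.4 kcal/mol at B3LYP/6-31G(d), 18.9 kcal/mol at M06-2X/6-311+G(d,p), 11.5 kcal/mol at PBE0-D3(BJ)/def2-SVP and 20.7 kcal/mol at ωB97M-V/def2-TZVP. We take the level that made the geometries as our reference: from B3LYP-D3(BJ)/def2-SVP to B3LYP/6-31G(d)//B3LYP-D3(BJ)/def2-SVP the barrier, counted from the separated molecules, rises by 7.5 kcal/mol; both barriers are in electronic energy in the gas phase. Next on the board, from B3LYP-D3(BJ)/def2-SVP to M06-2X/6-311+G(d,p)//B3LYP-D3(BJ)/def2-SVP the barrier, counted from the separated molecules, rises by 6.0 kcal/mol; both barriers are in electronic energy in the gas phase. The remaining comparison reads across in the same form: from B3LYP-D3(BJ)/def2-SVP to PBE0-D3(BJ)/def2-SVP//B3LYP-D3(BJ)/def2-SVP the barrier, counted from the separated molecules, falls by 1.4 kcal/mol; both barriers are in electronic energy in the gas phase.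

Where does the step lead? The path closes on a reaction energy that comes to -65.6 kcal/mol in electronic energy between the minima at the two ends of the path at ωB97M-V/def2-TZVP//B3LYP-D3(BJ)/def2-SVP in the gas phase. We also note a reaction energy that comes to -63.8 kcal/mol in electronic energy between the minima at the two ends of the path at B3LYP-D3(BJ)/def2-SVP in the gas phase. We add a reaction energy that comes to -66.1 kcal/mol in electronic energy between the separate, relaxed molecules of the two sides at ωB97M-V/def2-TZVP//B3LYP-D3(BJ)/def2-SVP in the gas phase. For the overall energy change, the blind forecast of -48.0 kcal/mol for the reaction energy in electronic energy between the separate, relaxed molecules of the two sides at ωB97M-V/def2-TZVP//B3LYP-D3(BJ)/def2-SVP in the gas phase turned out 18.1 kcal/mol too high.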